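In `[BH3-:9][NH3+:6].Cc1ccc(/[CH:7]=[N:3]/C)cc1>>[BH2:9][NH2:6].Cc1ccc([CH2:7][NH:3]C)cc1` the bonds that have to be made are H6-N3 and H9-C7, and the bonds that have to be broken are H6-N6 and B9-H9. As drawn, from left to right, this step is a transfer of two hydrogens from an amine borane to an imine. The amine borane, `[BH3-:9][NH3+:6]`, is ammonia borane: one boron atom, B9, and one nitrogen atom, N6, are joined to each other, and each bears three hydrogens. As drawn, B9 carries the formal negative charge and N6 the formal positive charge, and the molecule as a whole is neutral. Of the three hydrogens on N6, the one that moves is called H6; of the three on B9, the one that moves is called H9. The remaining four hydrogens keep their places, two on N6 and two on B9. The imine, `C/[N:3]=[CH:7]/c1ccc(C)cc1`, has its double bond between C7 and N3. C7 bears one hydrogen and a benzene ring, and that ring carries a methyl group in the para position. N3 bears a methyl group and, in the reactant, no hydrogen. The ring on C7 and the methyl group on N3 stand on opposite sides of the double bond as drawn, and neither C7 nor N3 carries a formal charge. H6 passes from N6 to N3, and H9 passes from B9 to C7. In the same step C7-N3 drops to a single bond. The benzene ring and both methyl groups keep their bonds. In `[BH2:9][NH2:6]`, B9 and N6 each bear two hydrogens and no formal charge, and the link between them is drawn single. The new molecule `C[NH:3][CH2:7]c1ccc(C)cc1` is a secondary amine: C7 now bears two hydrogens, one of them the former H9, and N3 bears the former H6 beside its methyl group and C7. Counted from the separated molecules: electronic energies, gas phase, geometries from B3LYP-D3(BJ)/def2-SVP throughout. At B3LYP-D3(BJ)/def2-SVP this step's barrier is 7.0 kcal/mol, at B3LYP-D3(BJ)/def2-TZVP 11.1 kcal/mol: a move by +4.1 kcal/mol. Among the 52 steps of its class computed alike the median move is +4.4 kcal/mol; between +4.1 kcal/mol and +5.5 kcal/mol lie eight of ten: this step lies at the lower edge of that span. In eight of ten or more of these steps the class's median, added to the barrier at B3LYP-D3(BJ)/def2-SVP, gave the barrier at B3LYP-D3(BJ)/def2-TZVP to within 1.1 kcal/mol: on a next step of the class computed alike allow for that much. This step's own sum, 11.4 kcal/mol, misses its barrier at B3LYP-D3(BJ)/def2-TZVP by 0.3 kcal/mol: within the allowance; taken as it is, the barrier at B3LYP-D3(BJ)/def2-SVP misses that at B3LYP-D3(BJ)/def2-TZVP by 4.1 kcal/mol; this step is one of the 52 steps counted.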